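`C[C:5]1=[C:3](C)[CH2:6][C:8](=[O:9])[CH2:1]1`

Two methylene groups, C1 and C6, flank the carbonyl carbon C8 in the reaction as drawn, `C[C:5]1=[C:3](C)[CH2:6][C:8](=[O:9])[CH2:1]1>>C[C:5]([C:3](C)=[CH2:6])=[CH2:1].[C-:8]#[O+:9]`. The step drawn here, read from left to right, is a cheletropic loss of carbon monoxide from a cyclic ketone to a diene. The ketone on the left is a five-membered ring with one carbon-carbon double bond. That double bond is C3-C5, and each of its carbons carries a methyl group; C1 is bonded to C5, C6 to C3, and the carbonyl oxygen O9 to C8. On the right stand two molecules. One is an open-chain diene of six carbons, with methylene ends C1 and C6 and a methyl group on each of its inner carbons, C5 and C3. The other is carbon monoxide, drawn with a triple bond between C8 and O9, a formal negative charge on C8 and a formal positive charge on O9. C6-C8 breaks and C1-C8 breaks. No pair of atoms unbonded on the left is bonded on the right. C6-C3 rises to a double bond, as does C5-C1, and C3-C5 drops to a single bond. Electronic energies in the gas phase are used throughout; both levels are run on one set of geometries, from B3LYP-D3(BJ)/def2-SVP; each reaction energy is taken between the separate, relaxed molecules of the two sides. At B3LYP-D3(BJ)/def2-SVP this step's reaction energy is 31.6 kcal/mol; at ωB97M-V/def2-TZVP it is 26.0 kcal/mol, a shift of -5.6 kcal/mol. Among the 454 steps counted for this class, the median shift is -4.6 kcal/mol and eight of ten fall between -6.5 kcal/mol and -3.4 kcal/mol; among those counted, this step lies inside that span. For a further step in this class, the class's rule gives that step's reaction energy at ωB97M-V/def2-TZVP as the one at B3LYP-D3(BJ)/def2-SVP less 4.6 kcal/mol, give or take 1.9 kcal/mol, as far as that span reaches from the median; the margin is on the shift between the two levels alone, not on how accurate either level is. This step by the rule: 31.6 kcal/mol less 4.6 kcal/mol comes to 27.0 kcal/mol; the calculation at ωB97M-V/def2-TZVP has 26.0 kcal/mol; the difference, 1.0 kcal/mol, is inside the margin.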